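`COC(=O)[N:9]=[N+:1]=[N-:5].FC(F)(F)C[C:6]#[CH:4]`

The ester group sits on N9, one end of the azide chain N9, N1, N5, and N5 at the other end is bare. On the alkyne, C4 holds a hydrogen, and C6 holds a methylene that bears the trifluoromethyl group. The step as drawn is `COC(=O)[N:9]=[N+:1]=[N-:5].FC(F)(F)C[C:6]#[CH:4]>>COC(=O)[n:9]1[n:1][n:5][cH:4][c:6]1CC(F)(F)F`. As drawn, from left to right, this step is a 1,3-dipolar cycloaddition of an azide to an alkyne. Two new bonds form, N9-C6 and N5-C4. The product is a five-membered ring of three nitrogens and two carbons, with the ester group and the fluorinated side chain on neighbouring ring atoms.

The forecaster reasoned that both groups would pull electrons, so that neither partner would be strongly polarized toward the other. The forecaster thought the barrier would be set mainly by the distortion needed to bend both partners toward the ring. The ester group and the fluorinated side chain should also come close at the transition state and add a small penalty. The forecaster reasoned that two pi bonds would become two sigma bonds, and it expected the step to run downhill. The same two neighbours should cost a little of that energy in the product.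

From here on, unless the sentence names something else, read every energy as electronic energy at ωB97M-V/def2-TZVP on geometries from B3LYP-D3(BJ)/def2-SVP in the gas phase and every barrier as measured from the separated molecules. The calculation puts the saddle point at a barrier of 20.3 kcal/mol in electronic energy above the separated molecules at ωB97M-V/def2-TZVP//B3LYP-D3(BJ)/def2-SVP in the gas phase. The blind forecast of 23.5 kcal/mol for the barrier in electronic energy above the separated molecules at ωB97M-V/def2-TZVP//B3LYP-D3(BJ)/def2-SVP in the gas phase proved 3.2 kcal/mol too high.

Now the same saddle point on a ladder of energies. The next rung is a barrier of 20.9 kcal/mol in electronic energy with zero-point energy above the separated molecules at ωB97M-V/def2-TZVP//B3LYP-D3(BJ)/def2-SVP in the gas phase. Just below it stands a barrier of 20.6 kcal/mol in enthalpy above the separated molecules at ωB97M-V/def2-TZVP//B3LYP-D3(BJ)/def2-SVP in the gas phase. Then comes a barrier of 33.0 kcal/mol in free energy (harmonic, 1 atm) above the separated molecules at ωB97M-V/def2-TZVP//B3LYP-D3(BJ)/def2-SVP in the gas phase. Handling the soft vibrations another way gives a barrier of 34.3 kcal/mol in free energy (low modes after Grimme, 1 atm) above the separated molecules at ωB97M-V/def2-TZVP//B3LYP-D3(BJ)/def2-SVP in the gas phase.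

The standard state of a free energy tells at what concentration each molecule is counted, and for dissolved species it is a mole per litre. On that footing the climb stands at a barrier of 31.1 kcal/mol in free energy (harmonic, 1 M) above the separated molecules at ωB97M-V/def2-TZVP//B3LYP-D3(BJ)/def2-SVP in the gas phase. Its partner with the soft vibrations handled the other way is a barrier of 32.4 kcal/mol in free energy (low modes after Grimme, 1 M) above the separated molecules at ωB97M-V/def2-TZVP//B3LYP-D3(BJ)/def2-SVP in the gas phase.

The count can also start elsewhere, from the complex that the two molecules form on meeting. From there the calculation has a barrier of 24.9 kcal/mol in electronic energy above the complex of the two partners at ωB97M-V/def2-TZVP//B3LYP-D3(BJ)/def2-SVP in the gas phase. The same start also yields a barrier of 26.5 kcal/mol in free energy (harmonic, 1 M) above the complex of the two partners at ωB97M-V/def2-TZVP//B3LYP-D3(BJ)/def2-SVP in the gas phase. The gap between the two zeros comes next. Counted from the complex of the two partners the barrier in electronic energy at B3LYP-D3(BJ)/def2-SVP in the gas phase is 7.7 kcal/mol higher than counted from the separated molecules. One caution: in a basis of this size each partner borrows the other's basis functions once the two are close, which lowers the complex and the transition state by a few kcal/mol against the separated molecules (basis-set superposition).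

Last, where the step leads. The step ends on a -62.3 kcal/mol reaction energy in electronic energy between the minima at the two ends of the path at ωB97M-V/def2-TZVP//B3LYP-D3(BJ)/def2-SVP in the gas phase. It also shows a -61.0 kcal/mol reaction energy in electronic energy between the minima at the two ends of the path at B3LYP-D3(BJ)/def2-SVP in the gas phase. A third count brings a -66.9 kcal/mol reaction energy in electronic energy between the separate, relaxed molecules of the two sides at ωB97M-V/def2-TZVP//B3LYP-D3(BJ)/def2-SVP in the gas phase. The blind forecast of -57.0 kcal/mol for the reaction energy in electronic energy between the separate, relaxed molecules of the two sides at ωB97M-V/def2-TZVP//B3LYP-D3(BJ)/def2-SVP in the gas phase proved 9.9 kcal/mol too high.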